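In `O=C/[CH:5]=[CH:4]/[CH2:6][SiH3:2]>>O=C[C@@H:5]([CH:4]=[CH2:6])[SiH3:2]`, the bond to be made is Si2-C5 and the bond to be broken is Si2-C6. As drawn, from left to right, this step is a 1,3-silyl shift of an allylsilane. The reactant, `O=C/[CH:5]=[CH:4]/[CH2:6][SiH3:2]`, is an open chain of four carbon atoms with an aldehyde group at one end. The aldehyde carbon carries the carbonyl oxygen and one hydrogen, and it is bonded to C5. C5 and C4 each bear one hydrogen and share a carbon-carbon double bond, drawn trans: the aldehyde carbon and C6 stand on opposite sides of it. C6 is a methylene carbon bonded to C4 and to Si2. Si2 bears three hydrogens, and C6 is its only carbon neighbour. C4 stands between C5 and C6, and these two atoms share no bond. Reactant and product are isomers: each holds four carbon atoms, one oxygen atom and one silicon atom. In the same step, C6-C4 rises to a double bond and C4-C5 drops to a single bond. The aldehyde group and the three hydrogens on Si2 stand outside these changes. In the product, `[CH2:6]=[CH:4][C@@H:5]([SiH3:2])C=O`, C5 bears four different groups: one hydrogen, the aldehyde group, the silyl group through the new Si2-C5 bond, and a vinyl group made up of C4 and C6, with C6 as its terminal methylene. The product is drawn with one configuration at this new stereocentre. In the transition state of the step, the aldehyde carbonyl group is s-cis to the reacting C4-C5 double bond. B3LYP-D3(BJ)/def2-SVP, gas phase, for energies, geometries and harmonic frequencies alike; in this class one molecule passes through the saddle point, and both barriers count from the reactant at its lowest located minimum. Vibrations keep half a quantum each even at absolute zero: the zero-point energy; its change on the way to the saddle point goes into the barrier. In electronic energy 43.2 kcal/mol, with zero-point energy 42.6 kcal/mol: this reaction's correction comes to -0.6 kcal/mol. 145 reactions counted for the class: a median correction of -1.1 kcal/mol, four in five between -1.3 kcal/mol and -0.9 kcal/mol. Taking 1.1 kcal/mol off the electronic barrier of each of these reactions gave the one with zero-point energy to within 0.2 kcal/mol in at least four cases in five: the margin to keep. 43.2 kcal/mol less 1.1 kcal/mol leaves 42.1 kcal/mol; computed: 42.6 kcal/mol; the gap, 0.5 kcal/mol, lies outside the margin.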